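`COC(=O)C[N+:4](=[CH2:3])[O-:1].FC(F)(F)C[C:9]#[CH:5]>>COC(=O)C[N:4]1[CH2:3][C:9](CC(F)(F)F)=[CH:5][O:1]1`

`C1CC1[N+:4](=[CH2:3])[O-:1].FC(F)(F)C[C:9]#[CH:5]>>FC(F)(F)C[C:9]1=[CH:5][O:1][N:4](C2CC2)[CH2:3]1`

One class holds both reactions shown: taken from left to right as drawn, either one is a 1,3-dipolar cycloaddition of a nitrone to an alkyne.

Same in the (methoxycarbonyl)methyl member and the cyclopropyl member: the alkyne, with hydrogen on its terminal carbon C5 and a trifluoroethyl group on its inner carbon C9, and the nitrone core, with the methylene end C3 double-bonded to N4 and O1 attached to N4. Left-hand side, each time: two separate molecules, formal plus on N4, formal minus on O1, and a triple bond between C9 and C5. Right-hand side, each time: one neutral molecule holding a five-membered ring that runs O1, N4, C3, C9, C5 and back to O1. Two bonds form, C3-C9 and O1-C5; the left-hand side has neither. C3-N4 drops to a single bond, C9-C5 drops to a double bond, and the two formal charges are gone. The one changed group stands on N4, on both sides of each reaction. In the (methoxycarbonyl)methyl member, N4 carries a methylene carbon that holds a methyl ester, whose carbonyl carbon lies two bonds from N4. In the cyclopropyl member, N4 carries a three-membered carbon ring through one ring carbon. N4 is an end of C3-N4, so each group sits directly on an atom whose bonds change.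

For both members the reaction energy is taken between the separate, relaxed molecules of the two sides, right-hand side less left-hand side; the structures of reactants and products were optimised once, in the gas phase, and both media use them; lower means further towards the negative; at 1.0 kcal/mol or less apart, two reaction energies are too close to call; the four reaction energies are electronic energies, computed at B3LYP-D3(BJ)/def2-SVP.

The (methoxycarbonyl)methyl member has a reaction energy of -56.3 kcal/mol in the gas phase, the cyclopropyl member one of -51.7 kcal/mol: a difference of 4.6 kcal/mol, and the (methoxycarbonyl)methyl member lies lower.

For the reaction energy in a conductor-like polarizable continuum model of toluene the calculation returns -53.3 kcal/mol for the (methoxycarbonyl)methyl member and -49.4 kcal/mol for the cyclopropyl member: a difference of 3.9 kcal/mol, and the (methoxycarbonyl)methyl member lies lower.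

The difference, the cyclopropyl member's reaction energy less the (methoxycarbonyl)methyl member's, is itself a reaction energy: that of a formal exchange, the cyclopropyl member's reaction run forwards and the (methoxycarbonyl)methyl member's run backwards.

As the medium changes, the (methoxycarbonyl)methyl member's reaction energy shifts by +3.0 kcal/mol, the cyclopropyl member's by +2.3 kcal/mol; the difference between the two changes by 0.7 kcal/mol, from +4.6 kcal/mol to +3.9 kcal/mol.

For this class the count runs over 301 pairs, which draw on 307 reactions: one reaction energy shifts by 2.9 kcal/mol and a pair's difference by 0.2 kcal/mol (median sizes); in eight pairs out of ten the difference changes by 0.5 kcal/mol at most; for the 193 pairs that can be ranked in the gas phase, the ranking in the conductor-like model of toluene is the same in 183, reversed in none and too close to call in 10; this pair was itself counted.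

On a further pair from this class, carry the difference in the gas phase over unchanged; eight times out of ten the difference in the conductor-like model of toluene lies within 0.5 kcal/mol of that; of the 193 ranked pairs the ranking survives in 183; for a single reaction energy the median shift is 2.9 kcal/mol, two times the difference's 0.2 kcal/mol or more; the 0.5 kcal/mol reflects how the differences scatter, not how accurate the continuum model is.

Carried over unchanged, this pair's difference would be off by 0.7 kcal/mol, outside the 0.5 kcal/mol allowed; and the (methoxycarbonyl)methyl member keeps the lower reaction energy from the gas phase to the conductor-like model of toluene.

How often such an estimate holds was counted on some computed cases of the class; for further cases it may hold less often.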